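What could the forecaster see, and what not? It could see the two drawn structures, the list of bonds that change, and the method that was to be used. It saw no number. I take the same seat and read the drawing myself.

The reactant is `[H]/[N:3]=[CH:5]/[C@H]1CN1[CH:9]=O`. An aziridine ring carries two groups. Its nitrogen bears a formyl group, and that is where C9 and H9 sit. Its ring carbon bears an imine arm, with C5 double-bonded to N3. The product is `O=[C:9]1N2C[C@@H]2[CH2:5][NH:3]1`. There the carbonyl carbon has two nitrogen neighbours and sits in a five-membered ring that shares an edge with the aziridine. I commit to the bookkeeping. C9-H9 breaks. C5-H9 forms. C9-N3 forms. N3-C5 drops to a single bond. The four reacting atoms, H9, C9, N3 and C5, make a ring of four at the transition state.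

Now the forecaster's reasoning. The forecaster pictured a six-centre cyclic arrangement, in which it counted the aziridine atoms as members. The forecaster reasoned that a formyl hydrogen on an amide carbon should be a reluctant hydride donor. It thought that the nitrogen lone pair would leave the carbonyl carbon a weak electrophile. The forecaster judged the imine carbon a middling acceptor, and it judged the imine nitrogen a middling nucleophile. It reasoned that the fused small ring of the product would add to the cost. From these points the forecaster inferred its value for the barrier.

For the geometry, the forecaster assumed that a hydrogen moving between two carbons would sit roughly in the middle. That was the ground on which the forecaster guessed the C5-H9 distance. It thought that the new carbon-nitrogen bond would be somewhat slower to close, since the nitrogen should have to pyramidalise and the amide should have to give up planarity. The C9-N3 distance was guessed from that. For the look of the whole, the forecaster expected a central transition state.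

Now the calculation. I take geometry before energy. In the reactant the calculation gives C9-H9 at 1.11 Å in the reactant as the data set optimised it. The saddle point shows lengths of 1.48 Å for C9-H9 and 1.60 Å for C5-H9 and 1.89 Å for C9-N3 at the transition state. The product has C5-H9 at 1.10 Å in the product as the data set optimised it and C9-N3 at 1.38 Å.

Distances are one ruler. I want a second one, and its definition comes with it: the bond orders are of Wiberg's kind, in the IAO basis and the charges are IAO charges, at B3LYP-D3(BJ)/def2-SVP on the data set's geometries. At the saddle point the calculation gives C9-H9 with a bond order of 0.41 at the transition state and C5-H9 with a bond order of 0.35. It also gives C9-N3 with a bond order of 0.52 and N3-C5 with a bond order of 1.37. As a share of each bond's own change: C9-H9 has made 54% of its change in bond order, C5-H9 has made 37% of its change in bond order, and C9-N3 has made 44% of its change in bond order. By this measure C9-N3 is ahead of C5-H9, so the guess that the new carbon-nitrogen bond would be slower to close does not hold. On average the three forming and breaking bonds stand at 45% of their change in bond order.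

What does the hydrogen carry? The calculation puts 0.10 e on H9 in the reactant as the data set optimised it. At the saddle point it puts -0.07 e on H9 at the transition state.

Now I need energies, and their convention goes in front: barriers are counted from the reactant as the data set optimised it; unless something else is named they are given in electronic energy, in the gas phase, at B97-D3/def2-mSVP. Bond orders, charges and any energy named at B3LYP-D3(BJ)/def2-SVP are ours, on the geometries of the data set of Grambow, Pattanaik and Green; the energies at B97-D3/def2-mSVP are that set's own; it checked that the motion of the imaginary mode fits the bonds that change, and it reports no path followed down from the saddle point. The data set lists this step in the opposite direction: the side told here as the reactant is the one that it lists as the product, and the barrier told here is counted from the data set's own energies of the saddle point and of that side. How high is the climb? The calculation gives a 72.4 kcal/mol barrier in electronic energy at B97-D3/def2-mSVP in the gas phase (above the reactant as the data set optimised it). Between the two sides it gives a -21.5 kcal/mol reaction energy in electronic energy at B97-D3/def2-mSVP in the gas phase (between the two sides as the data set optimised them). For the way back it gives a reverse barrier in electronic energy at B97-D3/def2-mSVP in the gas phase (above the product as the data set optimised it) that comes to 93.8 kcal/mol.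

Now I go item by item. On the hydrogen's new bond: the blind forecast of 1.45 Å for C5-H9 at the transition state was 0.15 Å too short, which counts as a hit. On the ring-closing bond: the forecast of 1.75 Å for C9-N3 was 0.14 Å too short, which counts as a hit. On the look of the saddle point: the blind forecast that the transition state would be central holds: the transition state is central. On the barrier: the blind forecast of 34.0 kcal/mol for the barrier in electronic energy at B97-D3/def2-mSVP in the gas phase (above the reactant as the data set optimised it) was 38.4 kcal/mol too low.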